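`C[CH:1]([OH:3])[CH:6](N)C[C:8](O)=[O:4]`

Six atoms make up the ring in which everything happens here: C1, O3, H3, O4, C8 and C6. The starting material is `CC(O)C(N)CC(=O)O`, with labels `C[CH:1]([OH:3])[CH:6](N)C[C:8](O)=[O:4]`. C1 is the carbinol carbon, carrying a methyl group and the hydroxyl oxygen O3 with its hydrogen H3. Next to it sits C6, which bears the amino group. One methylene further along comes C8, the carbon of the acid group, with O4 as its carbonyl oxygen.

The products are `C[CH:1]=[O:3]` and `N[CH:6]1C[C:8]1(O)[OH:4]`. Reading the drawings side by side shows which bonds change. C1-C6 breaks, which sets the two-carbon aldehyde free. O3-H3 breaks as well. O4-H3 forms, so the hydrogen ends up on the former carbonyl oxygen. C6-C8 forms, and this new bond closes a three-membered ring out of C6, the methylene carbon and C8. On top of that, C1-O3 rises to a double bond and C8-O4 drops to a single bond.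

What does a synthetic chemist want to learn from a calculation on such a fragmentation? How is the hydrogen handed from O3 to O4? Where do the atoms stand on the way up and on the way down? How high is the top?

Two conventions are needed for reading what comes next. For the bonds, by bond order is meant the Wiberg bond order in the IAO basis, by charge the IAO charge. For the energies, the level is B3LYP-D3(BJ)/def2-SVP in the gas phase and the energies are given in electronic energy, unless something else is named; a barrier is counted from the minimum at the reactant end of the path.

Take the hydrogen transfer to begin with. H3 leaves one oxygen and arrives at the other, and the calculation finds that along the path O3-H3 and O4-H3 change together.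

Now walk the path from the reactant end. The things to watch on the way up are the distance between C1 and C6, the gap between C6 and C8 across which the small ring has to close, and the place of H3 between its two oxygens. The calculation finds that at 25% of the stretch of the path in which the bonds change the electronic energy at B3LYP-D3(BJ)/def2-SVP in the gas phase is 51.5 kcal/mol above the minimum at the reactant end of the path, with C6-C8 at 2.20 Å (bond order 0.09), O4-H3 at 1.56 Å (0.14), C1-C6 at 2.15 Å (0.68), O3-H3 at 0.99 Å (0.73).

Where is the top? According to the calculation, the transition state lies at 56% of the stretch of the path in which the bonds change.

Beyond the top, look at the same contacts again, and above all at which oxygen now holds H3 and at what remains between the aldehyde carbon and C6. The calculation finds that at 74% of the stretch of the path in which the bonds change the electronic energy at B3LYP-D3(BJ)/def2-SVP in the gas phase is 67.7 kcal/mol above the minimum at the reactant end of the path, with C6-C8 at 1.84 Å (bond order 0.60), O4-H3 at 1.01 Å (0.70), C1-C6 at 2.49 Å (0.14), O3-H3 at 1.55 Å (0.16).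

That leaves the height of the climb itself. For the path just followed the calculation gives a barrier of 71.2 kcal/mol in electronic energy above the minimum at the reactant end of the path at B3LYP-D3(BJ)/def2-SVP in the gas phase. A second energy evaluation on the same geometries gives a barrier of 78.5 kcal/mol in electronic energy above the minimum at the reactant end of the path at ωB97M-V/def2-TZVP//B3LYP-D3(BJ)/def2-SVP in the gas phase.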